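`C[C:2]1=[C:3](C2CCC2)[CH2:8][O:4][S@:6](=O)[CH2:1]1`

A: Look at the ring in which the bonds change: C1, C2, C3, C8, O4 and S6, six atoms as drawn in the reactant. The step as drawn is `C[C:2]1=[C:3](C2CCC2)[CH2:8][O:4][S@:6](=O)[CH2:1]1>>C[C:2]([C:3](C1CCC1)=[CH2:8])=[CH2:1].O=[S:6]=[O:4]`.

B: What has to break?

A: C1-S6 breaks, and C8-O4 breaks. The methyl group stands on C2, the cyclobutyl ring stands on C3, and S6 carries a second oxygen outside the ring.

B: And the other bonds of that ring?

A: C2-C3 drops to a single bond. C1-C2 and C3-C8 each rise to a double bond, and O4-S6 rises to a double bond.

As drawn, from left to right, this step is a retro-hetero-Diels-Alder loss of sulfur dioxide from a sultine to a diene.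

B: Where do the structures come from?

A: The saddle point and the minima on both sides were optimised at B3LYP-D3(BJ)/def2-SVP in the gas phase, and every other level is a single point on those structures. At the saddle point the reacting atoms form a ring of six atoms, and the shape is endo.

B: Then two things are open. How far does each other level differ from the level of the geometry? And how high is the barrier at each of them?

A: For the numbers, unless something else is named, barriers are counted from the reactant at its lowest located minimum and given in electronic energy, in the gas phase, at B3LYP-D3(BJ)/def2-SVP. Start with the dispersion term: at B3LYP-D3(BJ)/def2-SVP, in electronic energy, the D3(BJ) dispersion term lowers the barrier, counted from the reactant at its lowest located minimum, by 2.0 kcal/mol. For the next level on these structures, set against B3LYP-D3(BJ)/def2-SVP, PBE0-D3(BJ)/def2-SVP//B3LYP-D3(BJ)/def2-SVP raises the barrier, counted from the reactant at its lowest located minimum, by 5.6 kcal/mol; both barriers are in electronic energy in the gas phase.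

B: And the two levels that also change the basis set?

A: Of these two, set against B3LYP-D3(BJ)/def2-SVP, M06-2X/def2-TZVP//B3LYP-D3(BJ)/def2-SVP raises the barrier, counted from the reactant at its lowest located minimum, by 5.5 kcal/mol; both barriers are in electronic energy in the gas phase. For the other one, set against B3LYP-D3(BJ)/def2-SVP, ωB97X-D/def2-TZVP//B3LYP-D3(BJ)/def2-SVP raises the barrier, counted from the reactant at its lowest located minimum, by 4.2 kcal/mol; both barriers are in electronic energy in the gas phase.

B: Those are the shifts. What are the barriers themselves, in the same order?

A: The step has a barrier of 17.0 kcal/mol at B3LYP-D3(BJ)/def2-SVP in the gas phase, in electronic energy, above the reactant at its lowest located minimum. Beside it stands a barrier of 19.0 kcal/mol at B3LYP/def2-SVP//B3LYP-D3(BJ)/def2-SVP in the gas phase, in electronic energy, above the reactant at its lowest located minimum. Then comes a barrier of 22.6 kcal/mol at PBE0-D3(BJ)/def2-SVP//B3LYP-D3(BJ)/def2-SVP in the gas phase, in electronic energy, above the reactant at its lowest located minimum. The next entry is a barrier of 22.5 kcal/mol at M06-2X/def2-TZVP//B3LYP-D3(BJ)/def2-SVP in the gas phase, in electronic energy, above the reactant at its lowest located minimum. The series closes with a barrier of 21.2 kcal/mol at ωB97X-D/def2-TZVP//B3LYP-D3(BJ)/def2-SVP in the gas phase, in electronic energy, above the reactant at its lowest located minimum.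

B: What about the two sides of the step, the reactant against the diene and sulfur dioxide?

A: For these two sides the calculation has a reaction energy of 15.3 kcal/mol at B3LYP-D3(BJ)/def2-SVP in the gas phase, in electronic energy, between the separate, relaxed molecules of the two sides. Beside it stands a reaction energy of 8.7 kcal/mol at B3LYP/def2-SVP//B3LYP-D3(BJ)/def2-SVP in the gas phase, in electronic energy, between the separate, relaxed molecules of the two sides. Then comes a reaction energy of 23.0 kcal/mol at PBE0-D3(BJ)/def2-SVP//B3LYP-D3(BJ)/def2-SVP in the gas phase, in electronic energy, between the separate, relaxed molecules of the two sides. The next entry is a reaction energy of 10.7 kcal/mol at M06-2X/def2-TZVP//B3LYP-D3(BJ)/def2-SVP in the gas phase, in electronic energy, between the separate, relaxed molecules of the two sides. The series closes with a reaction energy of 6.8 kcal/mol at ωB97X-D/def2-TZVP//B3LYP-D3(BJ)/def2-SVP in the gas phase, in electronic energy, between the separate, relaxed molecules of the two sides.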